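I start with the drawing: `CCC[CH2:3][OH:9].c1coc(C[CH:5]=[O:1])c1>>CCC[CH:3]=[O:9].c1coc(C[CH2:5][OH:1])c1`. On the left, C3 carries O9, H3 and a propyl chain, and O9 carries H9. In the other molecule, C5 is an aldehyde carbon, double-bonded to O1. Next to C5 sits a methylene group, and that methylene leads to a furan ring.

I commit to the bookkeeping. H3-C3 breaks and O9-H9 breaks. H3-C5 forms and H9-O1 forms. C3-O9 rises to a double bond, and C5-O1 drops to a single bond. H3 has to travel from C3 to C5, and H9 has to travel from O9 to O1.

The step drawn here, read from left to right, is an uncatalysed transfer of two hydrogens from an alcohol to a carbonyl group.

What would one predict from this alone? The forecaster reasoned that this double shift would be costly with no metal or acid to hold the partners together. It expected the hydride to leave a carbon-hydrogen bond with little activation. The forecaster reasoned that the proton would have to jump between two oxygens at the same moment. It expected neither the propyl chain nor the furylmethyl group to help much. For the overall energy, the forecaster reasoned that bond types would be conserved between the two sides. It expected the furylmethyl aldehyde to be slightly less stable than the alkyl aldehyde. Converting it to the alcohol should then be marginally favourable.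

Now I need energies, so I fix the terms: the setting, unless another is named: electronic energy, ωB97M-V/def2-TZVP//B3LYP-D3(BJ)/def2-SVP, the gas phase, with a barrier measured from the separated molecules. For this step the calculation gives a 24.7 kcal/mol barrier in electronic energy above the separated molecules at ωB97M-V/def2-TZVP//B3LYP-D3(BJ)/def2-SVP in the gas phase. The blind forecast of 38.0 kcal/mol for the barrier in electronic energy above the separated molecules at ωB97M-V/def2-TZVP//B3LYP-D3(BJ)/def2-SVP in the gas phase lies 13.3 kcal/mol over the calculated value.

Where does the count start? The two partners can also begin as a complex. Counted from there, I get a 32.8 kcal/mol barrier in electronic energy above the complex of the two partners at ωB97M-V/def2-TZVP//B3LYP-D3(BJ)/def2-SVP in the gas phase.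

Next comes the distance between the two zeros. Counted from the complex of the two partners the barrier in electronic energy at B3LYP-D3(BJ)/def2-SVP in the gas phase is 11.1 kcal/mol higher than counted from the separated molecules. Keep basis-set superposition in mind: with a double-zeta basis, partners that sit close use each other's basis functions, so the complex and the saddle point both come out a few kcal/mol too low relative to the separated molecules.

What do other levels give? On the geometries optimised at B3LYP-D3(BJ)/def2-SVP, the saddle point's and those of the minima on both sides, the barrier in electronic energy above the separated molecules in the gas phase comes to 17.2 kcal/mol at B3LYP-D3(BJ)/def2-SVP, 17.8 kcal/mol at PBE0-D3(BJ)/def2-TZVP, 22.8 kcal/mol at ωB97X-D/6-311+G(d,p) and 24.7 kcal/mol at ωB97M-V/def2-TZVP.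

I take the comparisons one at a time. With B3LYP-D3(BJ)/def2-SVP as the reference, PBE0-D3(BJ)/def2-TZVP//B3LYP-D3(BJ)/def2-SVP moves the barrier, counted from the separated molecules, by no more than 0.6 kcal/mol, in electronic energy in the gas phase: the two values count as about the same. The second comparison runs the same way. With B3LYP-D3(BJ)/def2-SVP as the reference, ωB97X-D/6-311+G(d,p)//B3LYP-D3(BJ)/def2-SVP gives a barrier, counted from the separated molecules, that is 5.6 kcal/mol higher, in electronic energy in the gas phase.

My last question is where the step leads. The path ends with a reaction energy that comes to -1.2 kcal/mol in electronic energy between the minima at the two ends of the path at ωB97M-V/def2-TZVP//B3LYP-D3(BJ)/def2-SVP in the gas phase. I also note a reaction energy that comes to 0.3 kcal/mol in electronic energy between the minima at the two ends of the path at B3LYP-D3(BJ)/def2-SVP in the gas phase. The two sides show a reaction energy that comes to -3.5 kcal/mol in electronic energy between the separate, relaxed molecules of the two sides at ωB97M-V/def2-TZVP//B3LYP-D3(BJ)/def2-SVP in the gas phase. The blind forecast of -1.0 kcal/mol for the reaction energy in electronic energy between the separate, relaxed molecules of the two sides at ωB97M-V/def2-TZVP//B3LYP-D3(BJ)/def2-SVP in the gas phase lies 2.5 kcal/mol over the calculated value.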